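Take the drawing in front of you and look at which groups sit on the reacting atoms: `N[C:6](N)=[NH:8].C[CH2:4][OH:9]>>C[CH:4]=[O:9].N[CH:6](N)[NH2:8]`. A carbon-hydrogen bond forms, a hydrogen-nitrogen bond forms, a carbon-hydrogen bond breaks, a hydrogen-oxygen bond breaks, a carbon-oxygen single bond becomes a double bond and a carbon-nitrogen double bond becomes a single bond: this pattern the step shares with the other members of its class, steps that start from two molecules, all from a public data set, all recomputed alike. Of a structure only the changing bonds, and which of them have an atom in common, decide on membership; 8 non-hydrogen atoms is the largest member's size.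

What are you looking at on the left? One molecule is guanidine: its carbon, C6, bears two amino groups and is doubly bonded to the nitrogen N8, which carries one hydrogen of its own. The other molecule is ethanol: its carbon C4 bears a methyl group, the oxygen O9, the hydrogen H4 and one further hydrogen, and O9 carries the hydrogen H9.

Where do you find those two named hydrogens on the right? H4 has passed from ethanol's carbon to guanidine's carbon: H4-C4 breaks and C6-H4 forms. H9 has passed from oxygen to nitrogen: H9-O9 breaks and N8-H9 forms. And the double bonds? C4-O9 rises to a double bond, and C6-N8 drops to a single bond. At the saddle point the reacting atoms form a ring of six atoms. What do you have as products? You have acetaldehyde, with its carbonyl group at C4, and a saturated carbon, C6, that bears H4 and three amino groups, one of them N8 with the former H9 on it.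

Geometries from B3LYP-D3(BJ)/def2-SVP; on them electronic energies in the gas phase, barriers from the separated molecules. +10.4 kcal/mol: by so much this step's barrier moves from B3LYP-D3(BJ)/def2-SVP, 28.7 kcal/mol, to ωB97M-V/def2-TZVP, 39.1 kcal/mol. The class's own record, 31 steps computed alike: a median move of +10.7 kcal/mol, eight of ten from +9.0 kcal/mol to +11.2 kcal/mol: this step lies inside that span. For a next step computed alike expect the barrier at ωB97M-V/def2-TZVP within 1.7 kcal/mol of its barrier at B3LYP-D3(BJ)/def2-SVP plus the class's median: eight of ten or more of the counted steps lay inside. Left as it stands, this step's 28.7 kcal/mol at B3LYP-D3(BJ)/def2-SVP lies 10.4 kcal/mol from its barrier at ωB97M-V/def2-TZVP; adding the median gives 39.4 kcal/mol and leaves 0.3 kcal/mol: within the allowance. This step is itself among the 31 steps counted.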